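Notes to self on this one: `Fc1cccc([N+:3]([BH3-:5])=[CH2:6])c1>>Fc1cccc([N:3]([BH2:5])[CH3:6])c1`. Start with what sits around the reacting atoms. N3 carries an aromatic ring with a fluorine meta to the nitrogen, and N3 has no hydrogen of its own. C6 is a bare methylene end, bearing two hydrogens and joined to N3 by a double bond. B5 is joined to N3 by a single bond and bears three hydrogens, one of them named H5. The formal charges on the left are plus on N3 and minus on B5, so the reactant is neutral overall. It is a single molecule with a chain of three heavy atoms, B5, N3 and C6, and the aromatic ring stands on the middle one. No second molecule enters the drawing. H5 moves from boron to carbon within this chain: B5-H5 breaks, H5-C6 forms, and C6-N3 drops to a single bond. What is new in the product: C6 is now a methyl carbon, B5 bears two hydrogens, and neither B5 nor N3 carries a formal charge.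

This reaction's class has a card (the numbers of one class's reactions, counted together), which rests on 37 reactions of our own computing; each is, as drawn, a hydride shift from boron to carbon in the Lewis adduct of a borane and an imine; these reactions all start from the adduct of borane or dimethylborane and an imine of formaldehyde, and have their barrier counted from that adduct, not from the free reactants. A barrier counts from the minimum at the reactant end of the path; all energies are electronic, at ωB97M-V/def2-TZVP//B3LYP-D3(BJ)/def2-SVP in the gas phase. The card's median barrier is 25.5 kcal/mol, and eight of ten of its barriers lie between 22.3 kcal/mol and 27.5 kcal/mol. With each member left out in turn, the median of the others misses its barrier by 1.9 kcal/mol on the mean and comes within two kcal/mol for 68% of them. For this reaction, left out of the count, the card says 25.4 kcal/mol. The barrier that the calculation finds for this reaction is 26.3 kcal/mol. This barrier lies inside the span in which eight of ten of the card's barriers lie. The estimate is 0.9 kcal/mol too low; this miss is smaller than the card's mean error, 1.9 kcal/mol. At the saddle point, H5-C6 spans 1.89 Å to 2.07 Å over the card's middle eight tenths, is estimated at 1.95 Å and calculated at 1.99 Å; B5-H5 spans 1.25 Å to 1.27 Å over the card's middle eight tenths, is estimated at 1.26 Å and calculated at 1.26 Å.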